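`C[C:5]#[N+:3][O-:2].FC(F)(F)Oc1ccc([C:6]#[N:4])cc1>>C[c:5]1[n:3][o:2][c:6](-c2ccc(OC(F)(F)F)cc2)[n:4]1`

`[CH:5]#[N+:3][O-:2].FC(F)(F)Oc1ccc([C:6]#[N:4])cc1>>FC(F)(F)Oc1ccc(-[c:6]2[o:2][n:3][cH:5][n:4]2)cc1`

Read from left to right, both reactions drawn here are of one class: each is a 1,3-dipolar cycloaddition of a nitrile oxide to a cyano group.

A single group separates the two reactions: C5 of the nitrile oxide carries a methyl group in the methyl member and a hydrogen atom in the hydrogen member. In each nitrile oxide, C5 is triply bonded to N3, which bears a formal positive charge, and N3 is singly bonded to O2, which bears a formal negative charge. The second reactant is the same molecule in both members: a benzene ring with a cyano group, in which C6 is triply bonded to N4, and a trifluoromethoxy group para to it. Two new bonds form in each reaction, C5-N4 and O2-C6, and no bond breaks as drawn. The two ends of the nitrile oxide, C5 and O2, thereby attach to the two atoms of the cyano group. The changed group stands directly on C5, an atom on which one of the new bonds forms. The product of each member is a neutral five-membered ring, with its atoms in the sequence C5, N3, O2, C6, N4. This ring also contains C5-N3, N3-O2 and N4-C6. The benzene ring remains attached to C6, and the group on C5 remains in place, methyl in the methyl member and hydrogen in the hydrogen member.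

The two barriers have one kind of zero: the separated molecules; two barriers that lie 1.0 kcal/mol or less apart count as too close to call; no structure is optimised anew for the other kind of energy: geometries and harmonic frequencies are those of B3LYP-D3(BJ)/def2-SVP; the level and the medium stay the same throughout: B3LYP-D3(BJ)/def2-SVP, in the gas phase; 298.15 K and 1 atm, ideal gas, are the conditions of the free energies; at the saddle point the two molecules move as one: of two molecules' translation and rotation only one molecule's is left, and the free energy counts that loss where the electronic energy does not.

The methyl member comes to a barrier of 9.5 kcal/mol in electronic energy, the hydrogen member to one of 11.8 kcal/mol; the gap is 2.3 kcal/mol, and the lower barrier is the methyl member's.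

The methyl member's barrier stands at 21.6 kcal/mol and the hydrogen member's at 23.9 kcal/mol in free energy; the methyl member's is the lower by 2.3 kcal/mol.

The change from electronic energy to free energy moves the methyl member's barrier by +12.1 kcal/mol and the hydrogen member's by +12.1 kcal/mol; the gap, the hydrogen member's barrier less the methyl member's, stays at +2.3 kcal/mol: no move, to the tenth.

With 60 pairs of 45 reactions of this class counted, by size, the median move is 12.4 kcal/mol for a barrier and 0.7 kcal/mol for a gap, and eight gaps of ten move by 1.2 kcal/mol or less; among the 44 pairs with a called gap in electronic energy the order is the same in free energy for 36, the other way round for none and too close to call for 8; the count holds this pair too.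

Turning to a further pair of the class, the gap in free energy is estimated as the gap in electronic energy, plus or minus 1.2 kcal/mol in eight cases of ten; the barriers themselves move at least twice as far: 12.4 kcal/mol in the median against 0.7 kcal/mol; these numbers are on the change of the kind of energy alone, not on how true the harmonic treatment is.

This pair's gap moves by 0.0 kcal/mol, within the 1.2 kcal/mol that eight of ten keep; the order of the two holds, with the methyl member the lower in electronic energy as in free energy.

How often such an estimate holds was counted on some computed cases of the class; for further cases it may hold less often.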